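The forecaster thought first of the drawing as a whole, with one molecule on each side of the arrow. As labelled, the two sides are these: `Fc1c(F)c(F)c(/[CH:7]=[CH:2]\[O:5][CH2:4][C:9]#[CH:1])c(F)c1F>>Fc1c(F)c(F)c([C@@H:7]([CH:1]=[C:9]=[CH2:4])[CH:2]=[O:5])c(F)c1F`. As drawn, from left to right, this step is a propargyl Claisen-type [3,3]-sigmatropic rearrangement to an allene.

Which bonds have to change? The labels settle that without any calculation. C7-C1 forms and O5-C4 breaks. C2-O5 rises to a double bond, C4-C9 rises to a double bond as well, C9-C1 drops from a triple to a double bond, and C7-C2 drops to a single bond. The ring of reacting atoms holds six members: C7, C2, O5, C4, C9 and C1. The pentafluorophenyl ring is bonded to C7, one end of that array, and the terminal alkyne carbon C1 is the other end.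

What should the groups do to the climb? The forecaster reasoned that the carbonyl taking shape between C2 and O5 would drive the reaction. It reasoned that the electron-poor ring on C7 should stabilise the character developing at that carbon and pull the barrier down somewhat. The same ring was also expected to loosen the forming bond by spreading the developing electron density. The forecaster argued that an alkyne end would be a poorer partner than an alkene end. That poorer partner should keep the forming bond long and the barrier a bit higher.

Where should these pulls lead? The forecaster concluded with one figure for the barrier and one length each for C7-C1 and O5-C4. It judged the transition state to be central, with the geometry neither clearly early nor late.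

How high is the climb? Height needs a convention: the level is ωB97M-V/def2-TZVP//B3LYP-D3(BJ)/def2-SVP in the gas phase and the energies are given in free energy (low modes after Grimme, 1 M), unless something else is named; a barrier is counted from the reactant at its lowest located minimum. In the calculation, on the geometries optimised at B3LYP-D3(BJ)/def2-SVP, the saddle point's and those of the minima on both sides, the barrier in free energy (low modes after Grimme, 1 M) above the reactant at its lowest located minimum in the gas phase comes to 27.7 kcal/mol at B3LYP-D3(BJ)/def2-SVP, 27.0 kcal/mol at B3LYP-D3(BJ)/def2-TZVP, 29.7 kcal/mol at PBE0-D3(BJ)/def2-TZVP, 35.1 kcal/mol at ωB97X-D/def2-SVP and 33.6 kcal/mol at ωB97M-V/def2-TZVP. The blind forecast of 28.0 kcal/mol for the barrier in free energy (low modes after Grimme, 1 M) above the reactant at its lowest located minimum at ωB97M-V/def2-TZVP//B3LYP-D3(BJ)/def2-SVP in the gas phase lies 5.6 kcal/mol under the calculated value.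

Does a surrounding medium move that barrier? Going from the gas phase to the SMD (solvation model based on density) continuum model of acetonitrile at B3LYP-D3(BJ)/def2-SVP, in electronic energy, moves the barrier, counted from the reactant at its lowest located minimum, by 0.1 kcal/mol, which counts as about the same. Going from the gas phase to the SMD (solvation model based on density) continuum model of toluene at B3LYP-D3(BJ)/def2-SVP, in electronic energy, moves the barrier, counted from the reactant at its lowest located minimum, by 0.0 kcal/mol, which counts as about the same.

And how do the two ends of the step compare? The step as a whole comes with a reaction energy of -21.4 kcal/mol in free energy (low modes after Grimme, 1 M) between the separate, relaxed molecules of the two sides at ωB97M-V/def2-TZVP//B3LYP-D3(BJ)/def2-SVP in the gas phase.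

What does the saddle point look like? It is a structure with a single imaginary frequency of 431i cm-1. Which bonds carry that motion? Of the stretching of the two forming and breaking bonds in the imaginary mode, C7-C1 makes up 52%.

Now the new carbon-carbon bond. The product carries C7-C1 at 1.52 Å at the product end of the path, and the saddle point has C7-C1 at 2.30 Å at the transition state. The forecast of 2.32 Å for C7-C1 is 0.02 Å longer than the calculated value and counts as a hit.

Then the carbon-oxygen bond that is lost. The reactant holds O5-C4 at 1.42 Å at the reactant end of the path, while the optimised saddle point shows O5-C4 at 1.92 Å at the transition state. The forecast of 1.95 Å for O5-C4 is 0.03 Å longer than the calculated value and counts as a hit.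

What has happened to the bonds of the ring by then? Charges are IAO charges and bond orders are Wiberg bond orders in the IAO basis, at B3LYP-D3(BJ)/def2-SVP. The pair in play stands as C7-C1 with a bond order of 0.29 at the transition state and O5-C4 with a bond order of 0.42. Two bonds drawn single on the left of the arrow stand as C2-O5 with a bond order of 1.43 and C4-C9 with a bond order of 1.41. The two carbon-carbon multiple bonds drawn on that side stand as C7-C2 with a bond order of 1.42 and C9-C1 with a bond order of 2.45.

What of the charges on the atoms of the breaking bond? The oxygen carries -0.31 e on O5 at the reactant end of the path and -0.39 e on O5 at the transition state. Its partner carries -0.05 e on C4 at the reactant end of the path and -0.13 e on C4 at the transition state.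

Where between the two ends does the saddle point stand? C7-C1 stands at 30% of its change in bond order, and O5-C4 stands at 55% of its change in bond order. Along the path the bonds change in one stage. On average the two forming and breaking bonds stand at 42% of their change in bond order at the transition state. The blind forecast that the transition state would be central holds: this is a central transition state.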